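Note to self: read the drawing slowly. In `COC(=O)[C:7]1=[C:2](C(F)(F)F)[O:10][C:6](=[O:8])[C:5]1=[O:1]`, C7 bears the methyl ester group and C2 bears the trifluoromethyl group, and these two ring carbons are joined by the drawn double bond. As drawn, the whole step is `COC(=O)[C:7]1=[C:2](C(F)(F)F)[O:10][C:6](=[O:8])[C:5]1=[O:1]>>COC(=O)[C:7]([C:2](C(F)(F)F)=[O:10])=[C:5]=[O:1].[C-:6]#[O+:8]`. As drawn, from left to right, this step is a loss of carbon monoxide from a furan-2,3-dione to an alpha-oxoketene.

Start with the reactant. It has a five-membered ring of four carbons and one oxygen, running C7, C2, O10, C6, C5 and back to C7. O10 is the ring oxygen, bonded to C2 and to C6. C6 carries the carbonyl oxygen O8 and C5 carries the carbonyl oxygen O1, and these two carbonyl carbons are bonded directly to each other. The ester group on C7 therefore stands next to the carbonyl carbon C5, and the trifluoromethyl group on C2 stands next to the ring oxygen. The ring carbons carry no hydrogen.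

Two bonds break, and both of them are at C6: O10-C6 breaks and C6-C5 breaks. The ring is gone, and C6 departs with O8 as `[C-:6]#[O+:8]`, where C6-O8 rises to a triple bond. The other product is the open chain `COC(=O)[C:7](=[C:5]=[O:1])[C:2](=[O:10])C(F)(F)F`. In it, O10-C2 rises to a double bond, C7-C2 drops to a single bond and C5-C7 rises to a double bond. C2 is now a ketone carbon bearing the trifluoromethyl group, and C5 is the central ketene carbon between C7 and O1. C7 keeps the ester group.

Gas phase, electronic energies, barriers from the reactant at its lowest located minimum; the geometries come from B3LYP-D3(BJ)/def2-SVP. From M06-2X/def2-TZVP to ωB97M-V/def2-TZVP this step's barrier goes from 23.7 kcal/mol to 23.6 kcal/mol: by -0.1 kcal/mol. The 219 steps of its class computed alike show -1.0 kcal/mol in the median for that change, eight of ten between -1.5 kcal/mol and -0.4 kcal/mol: this step lies over the upper end of that span. In eight of ten or more of these steps the class's median, added to the barrier at M06-2X/def2-TZVP, gave the barrier at ωB97M-V/def2-TZVP to within 0.6 kcal/mol: on a next step of the class computed alike allow for that much. Tried on this step: 22.7 kcal/mol expected, 23.6 kcal/mol found at ωB97M-V/def2-TZVP: off by 0.9 kcal/mol, outside the allowance.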